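What could anyone know before a calculation? The forecaster saw the structures and the bonds that change; it saw no number of the calculation. The step as drawn runs `CC[S+:6]([CH2:2][CH3:3])[CH-:4]c1ccco1>>[CH2:3]=[CH2:2].CC[S:6][CH2:4]c1ccco1`.

As drawn, from left to right, this step is an alpha',beta elimination of a free sulfonium ylide over five centres, the ylide carbon taking the beta hydrogen, giving an alkene and a sulfide.

The drawing gives a fair amount. On the left, S6 carries a formal positive charge and C4 a formal negative charge. C4 stands between S6 and a furan ring, and S6 also bears two ethyl groups. One of those groups holds the named atoms C2, C3 and H3. Going to the right, H3-C4 forms, H3-C3 breaks, C2-S6 breaks, and C3-C2 rises to a double bond. The drawing leaves two things open: how high the saddle point stands, and how far each bond has moved when the system gets there.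

The forecaster reasoned that the carbanion at C4 would act as an internal base and reach for H3. It judged that the two neutral products would lie well below the ylide, and that this would push the transition state toward the reactant side. From this the forecaster expected an early transition state, with H3 still closer to C3 than to C4 and the new bond to C4 still long. The furan ring was thought to lower the basicity of C4 and so to raise the barrier a little. A bent proton transfer should cost some energy as well. The intramolecular reach and the neutralisation of charge should keep the barrier in check.

Each of those links needs a number, and energies need terms. A word on those terms: energies are given in electronic energy at B3LYP-D3(BJ)/def2-TZVP//B3LYP-D3(BJ)/def2-SVP in the gas phase and a barrier is counted from the minimum at the reactant end of the path, unless something else is named.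

What separates the two ends of the path? The calculation gives a reaction energy of -22.4 kcal/mol between the minima at the two ends of the path, in electronic energy at B3LYP-D3(BJ)/def2-TZVP//B3LYP-D3(BJ)/def2-SVP in the gas phase.

How high is the saddle point, and how much hangs on the method?

On the geometries optimised at B3LYP-D3(BJ)/def2-SVP, the saddle point's and those of the minima on both sides, the barrier in electronic energy above the minimum at the reactant end of the path in the gas phase comes to 11.7 kcal/mol at B3LYP-D3(BJ)/def2-SVP, 13.3 kcal/mol at B3LYP/6-31G(d), 12.6 kcal/mol at B3LYP-D3(BJ)/6-31G(d), 21.8 kcal/mol at ωB97M-V/def2-TZVP and 15.2 kcal/mol at B3LYP-D3(BJ)/def2-TZVP. The blind forecast of 27.0 kcal/mol for the barrier in electronic energy above the minimum at the reactant end of the path at B3LYP-D3(BJ)/def2-TZVP//B3LYP-D3(BJ)/def2-SVP in the gas phase lies 11.8 kcal/mol over the calculated value.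

Does the surrounding medium matter to the climb? The barrier, counted from the reactant at its lowest located minimum, moves by 0.3 kcal/mol on the way from the gas phase into the SMD (solvation model based on density) continuum model of acetonitrile, at B3LYP-D3(BJ)/def2-SVP, in electronic energy: the two values count as about the same.

Now the geometry, beginning with the bond that H3 has to leave. The path starts with an H3-C3 distance of 1.10 Å at the reactant end of the path, and the saddle point has an H3-C3 distance of 1.23 Å at the transition state. The forecast of 1.32 Å for H3-C3 is 0.09 Å longer than the calculated value and counts as a hit.

What of the carbon that receives H3? The product end of the path has an H3-C4 distance of 1.10 Å at the product end of the path, and the optimised saddle point has an H3-C4 distance of 1.64 Å at the transition state. The forecast of 1.46 Å for H3-C4 is 0.18 Å shorter than the calculated value.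

The carbon-sulfur bond remains to be asked about, and here the structures show a C2-S6 distance of 1.88 Å at the reactant end of the path and a C2-S6 distance of 2.46 Å at the transition state.

Distances alone give no measure of bonding, so what do the electrons say? The charges are IAO charges and the bond orders are of Wiberg's kind, in the IAO basis, at B3LYP-D3(BJ)/def2-SVP. The sulfur shows S6 with a charge of 0.72 e at the reactant end of the path and S6 with a charge of 0.39 e at the transition state. The ylide carbon shows C4 with a charge of -0.61 e at the reactant end of the path and C4 with a charge of -0.43 e at the transition state.

The saddle point carries H3-C4 with a bond order of 0.27, H3-C3 with a bond order of 0.65 and C2-S6 with a bond order of 0.36. Between the two carbons of the departing ethyl group stands C3-C2 with a bond order of 1.30.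

How far has each bond come, then? H3-C4 has made 29% of its change in bond order, and H3-C3 has made 31% of its change in bond order. C2-S6 has made 56% of its change in bond order. The three forming and breaking bonds have made 39% of their change in bond order on average.

How does the path run from end to end? The path runs in one stage. And where on it does the saddle point stand? The blind forecast that the transition state would be early holds: the saddle point is early.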